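Bonds to make and bonds to break, with labels on the reacting atoms, for this step: `C[C:1](=N)[CH3:5].C[NH:3]C>>[H]/N=[C:1](/C)[N:3](C)C.[CH4:5]`. The steps classed with this one are steps that start from two molecules, taken from a public data set and computed anew; they share one pattern of bonds with it: a carbon-hydrogen bond forms, a carbon-nitrogen bond forms, a carbon-carbon bond breaks and a hydrogen-nitrogen bond breaks. The class takes in which changing bonds share an atom and leaves out all else in a structure; in size the members go up to 10 non-hydrogen atoms.

H3-C5 and N3-C1 are the two bonds to make; N3-H3 and C5-C1 are the two to break. The first molecule is the imine of acetone. Its imine carbon, C1, has a double bond to a nitrogen that bears one hydrogen, and it also bears two methyl groups, with C5 as the labelled carbon of one of them. C5 starts with three hydrogens and its bond to C1. The second molecule is dimethylamine: N3 bears two methyl groups and the hydrogen H3. In the reaction H3 passes from N3 to C5, and N3 takes the place of C5 on C1, all in the same step. At the saddle point the reacting atoms C1, C5, H3 and N3 form a ring of four atoms. What is new in the products: C1 now bears the dimethylamino group, which makes the larger product an amidine, and N3 now bears three carbons. C5 now bears four hydrogens, the former H3 among them, and leaves as methane.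

The two barriers told here count from the separated molecules; in this class two molecules meet at the saddle point; all at B3LYP-D3(BJ)/def2-SVP in the gas phase, the geometries and harmonic frequencies too. A barrier with zero-point energy is the electronic barrier plus the change in the energy that vibrations retain at absolute zero. With zero-point energy the barrier of this step reads 67.9 kcal/mol, in electronic energy 69.5 kcal/mol: they differ by the correction, -1.6 kcal/mol. 88 steps counted for the class: a median correction of -1.9 kcal/mol, four in five between -2.9 kcal/mol and -0.5 kcal/mol; this step's correction lies inside that range. The rule to carry over: electronic barrier less 1.9 kcal/mol gives the barrier with zero-point energy, within 1.4 kcal/mol for at least four in five counted steps. Applied here the rule yields 67.6 kcal/mol, the calculation 67.9 kcal/mol; that leaves 0.3 kcal/mol, which is inside the margin.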